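Look at the labelled step, `CS[C:3]1=[CH:10][C@H:4]2[C:1](Cl)=[CH:2][C@@H:11]1[C:8](=O)[O:9]2>>O=[C:8]=[O:9].CS[c:3]1[cH:11][cH:2][c:1](Cl)[cH:4][cH:10]1`, and start on the left. C3 carries the methylthio group and C1 carries the chlorine. Neither group stands on a bond that breaks, but each stands one atom away: C3 is bonded to C11, and C1 is bonded to C4. Those two carbons, C11 and C4, are the bridgeheads, and a bridge of the carbonyl carbon C8 and the ring oxygen O9 joins them. What has to go? Two bonds break, C11-C8 and C4-O9, and on the right you find carbon dioxide beside a six-membered aromatic ring that bears the methylthio group and the chlorine. The step drawn here, read from left to right, is a retro-Diels-Alder loss of carbon dioxide from the bicyclic adduct of a 2-pyrone and an alkyne.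

What would you expect from these structures alone? The forecaster reasoned that two sigma bonds should stretch on the way up, and it thought that the ring forming at the saddle point should pay some of that cost back. It expected the whole step to run downhill, with the new ring and a second carbon-oxygen double bond as the gain.

How high, then, is the climb? What follows is electronic energy at ωB97M-V/def2-TZVP on geometries from B3LYP-D3(BJ)/def2-SVP in the gas phase wherever nothing else is named, with each barrier counted from the reactant at its lowest located minimum. On that footing you get an 18.2 kcal/mol barrier in electronic energy above the reactant at its lowest located minimum at ωB97M-V/def2-TZVP//B3LYP-D3(BJ)/def2-SVP in the gas phase. The blind forecast of 23.0 kcal/mol for the barrier in electronic energy above the reactant at its lowest located minimum at ωB97M-V/def2-TZVP//B3LYP-D3(BJ)/def2-SVP in the gas phase lies 4.8 kcal/mol over the calculated value.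

Is that the only number you could quote for this saddle point? Walk up the ladder of energies with me. The first rung brings a 16.7 kcal/mol barrier in electronic energy with zero-point energy above the reactant at its lowest located minimum at ωB97M-V/def2-TZVP//B3LYP-D3(BJ)/def2-SVP in the gas phase. The second rung is a 16.7 kcal/mol barrier in enthalpy above the reactant at its lowest located minimum at ωB97M-V/def2-TZVP//B3LYP-D3(BJ)/def2-SVP in the gas phase. Third comes a 17.0 kcal/mol barrier in free energy (harmonic, 1 atm) above the reactant at its lowest located minimum at ωB97M-V/def2-TZVP//B3LYP-D3(BJ)/def2-SVP in the gas phase. In the treatment of low modes after Grimme, each vibration's entropy lies between that of a harmonic oscillator and that of a free rotor, the softer the vibration the closer to the rotor, while zero-point energy and enthalpy stay harmonic. That scheme gives a 16.9 kcal/mol barrier in free energy (low modes after Grimme, 1 atm) above the reactant at its lowest located minimum at ωB97M-V/def2-TZVP//B3LYP-D3(BJ)/def2-SVP in the gas phase. Change the standard state and the calculation shows a 17.0 kcal/mol barrier in free energy (harmonic, 1 M) above the reactant at its lowest located minimum at ωB97M-V/def2-TZVP//B3LYP-D3(BJ)/def2-SVP in the gas phase. The same change on the low-mode side leaves you with a 16.9 kcal/mol barrier in free energy (low modes after Grimme, 1 M) above the reactant at its lowest located minimum at ωB97M-V/def2-TZVP//B3LYP-D3(BJ)/def2-SVP in the gas phase.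

Now keep the geometries and vary the method. With the saddle point and the minima on both sides kept as optimised at B3LYP-D3(BJ)/def2-SVP, the barrier in electronic energy above the reactant at its lowest located minimum in the gas phase comes to 13.1 kcal/mol at B3LYP-D3(BJ)/def2-SVP, 19.8 kcal/mol at M06-2X/6-31G(d), 18.5 kcal/mol at ωB97X-D/def2-SVP, 17.1 kcal/mol at ωB97X-D/def2-TZVP and 18.2 kcal/mol at ωB97M-V/def2-TZVP. How far does each sit from the geometry's own level? In electronic energy in the gas phase, the change from B3LYP-D3(BJ)/def2-SVP to M06-2X/6-31G(d)//B3LYP-D3(BJ)/def2-SVP raises the barrier, counted from the reactant at its lowest located minimum, by 6.7 kcal/mol. Next, in electronic energy in the gas phase, the change from B3LYP-D3(BJ)/def2-SVP to ωB97X-D/def2-SVP//B3LYP-D3(BJ)/def2-SVP raises the barrier, counted from the reactant at its lowest located minimum, by 5.4 kcal/mol. Finally, in electronic energy in the gas phase, the change from B3LYP-D3(BJ)/def2-SVP to ωB97X-D/def2-TZVP//B3LYP-D3(BJ)/def2-SVP raises the barrier, counted from the reactant at its lowest located minimum, by 4.0 kcal/mol.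

And where does the step lead? The path has a reaction energy in electronic energy between the minima at the two ends of the path at ωB97M-V/def2-TZVP//B3LYP-D3(BJ)/def2-SVP in the gas phase that comes to -48.8 kcal/mol. The same path shows a reaction energy in electronic energy between the minima at the two ends of the path at B3LYP-D3(BJ)/def2-SVP in the gas phase that comes to -54.3 kcal/mol. The step has a reaction energy in electronic energy between the separate, relaxed molecules of the two sides at ωB97M-V/def2-TZVP//B3LYP-D3(BJ)/def2-SVP in the gas phase that comes to -44.3 kcal/mol. The blind forecast of -52.0 kcal/mol for the reaction energy in electronic energy between the separate, relaxed molecules of the two sides at ωB97M-V/def2-TZVP//B3LYP-D3(BJ)/def2-SVP in the gas phase lies 7.7 kcal/mol under the calculated value.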